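The 3-fluorophenyl member is drawn as `O=[C:9]([N:8]=[N+:4]=[N-:6])[c:3]1cccc(F)c1>>[N:6]#[N:4].O=[C:9]=[N:8][c:3]1cccc(F)c1`, and the 4-(dimethylamino)phenyl member as `CN(C)c1cc[c:3]([C:9](=O)[N:8]=[N+:4]=[N-:6])cc1>>CN(C)c1cc[c:3]([N:8]=[C:9]=O)cc1.[N:4]#[N:6]`. The two reactions shown share their class: either one, taken from left to right as drawn, is a Curtius rearrangement.

Both reactions have the same reacting atoms and the same bond changes. Each left-hand side is one molecule: a benzene ring whose carbon C3 carries the carbonyl carbon C9, and C9 carries the azide chain N8, N4, N6, joined through N8. Each right-hand side is two molecules: dinitrogen, made of N4 and N6, and an isocyanate, in which N8 stands on the ring at C3 and C9 stands between N8 and the oxygen. The new bond on the right-hand side is C3-N8. The bonds that are gone are C3-C9 and N8-N4. C9-N8, a single bond on the left-hand side, rises to a double bond, and N4-N6, drawn double on the left-hand side, is triple on the right-hand side. The one group changed from one member to the other is the ring substituent. In the 3-fluorophenyl member a fluorine atom stands on the ring carbon two bonds from C3; in the 4-(dimethylamino)phenyl member a dimethylamino group stands on the ring carbon opposite C3. On both sides of each reaction this group lies further off from the atoms whose bonds change, neither on one nor next to one.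

Only the level changes; the reaction energies stay electronic and in the gas phase; structures are not part of the comparison: reactants and products are those optimised at B3LYP-D3(BJ)/def2-SVP for both levels; either member's reaction energy is a difference between the separate, relaxed molecules of the two sides: right-hand side less left-hand side; two reaction energies within 1.0 kcal/mol of each other are too close to call; otherwise the more negative one is named as the lower. The 3-fluorophenyl member has a reaction energy of -53.1 kcal/mol at M06-2X/def2-TZVP, the 4-(dimethylamino)phenyl member one of -49.6 kcal/mol; the two differ by 3.5 kcal/mol, with the 3-fluorophenyl member the lower. At ωB97M-V/def2-TZVP the 3-fluorophenyl member shows a reaction energy of -53.3 kcal/mol, the 4-(dimethylamino)phenyl member one of -49.7 kcal/mol; the 3-fluorophenyl member's reaction energy is the lower of the two, by 3.6 kcal/mol. The difference, the 4-(dimethylamino)phenyl member's reaction energy less the 3-fluorophenyl member's, is itself a reaction energy: that of a formal exchange, the 4-(dimethylamino)phenyl member's reaction run forwards and the 3-fluorophenyl member's run backwards. Putting ωB97M-V/def2-TZVP in place of M06-2X/def2-TZVP shifts the 3-fluorophenyl member's reaction energy by -0.2 kcal/mol and the 4-(dimethylamino)phenyl member's by -0.1 kcal/mol; the difference was +3.5 kcal/mol and becomes +3.6 kcal/mol: a change of 0.1 kcal/mol. The count for this class covers 297 pairs built from 203 reactions: one reaction energy shifts by 0.2 kcal/mol and a pair's difference by 0.1 kcal/mol (median sizes); in eight pairs out of ten the difference changes by 0.3 kcal/mol at most; of 143 pairs with a lower member at M06-2X/def2-TZVP, that member is still the lower at ωB97M-V/def2-TZVP in 138, the other one in none, and the call is too close in 5; this pair was itself counted. For a pair of the class that was not counted, no correction is applied: the difference at M06-2X/def2-TZVP is taken over at ωB97M-V/def2-TZVP, and eight times out of ten that misses by 0.3 kcal/mol or less; of the 143 ranked pairs the ranking survives in 138; single reaction energies are shifted at least twice as much, 0.2 kcal/mol against 0.1 kcal/mol in the median; the 0.3 kcal/mol reflects how the differences scatter, not how accurate either level is. Held against that rule, this pair's difference changes by 0.1 kcal/mol, within the rule's 0.3 kcal/mol; the 3-fluorophenyl member stays the lower member, at M06-2X/def2-TZVP and at ωB97M-V/def2-TZVP.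

How often such an estimate holds was counted on some computed cases of the class; for further cases it may hold less often.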